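`Fc1ccc([C:8]#[N+:1][CH2-:4])cc1.FC(F)(F)[C:2]#[CH:6]`

Bonds to make: C8-C2 and C4-C6, in `Fc1ccc([C:8]#[N+:1][CH2-:4])cc1.FC(F)(F)[C:2]#[CH:6]>>Fc1ccc([C:8]2=[N:1][CH2:4][CH:6]=[C:2]2C(F)(F)F)cc1`. The step drawn here, read from left to right, is a 1,3-dipolar cycloaddition of a nitrile ylide to an alkyne.

Nothing gets broken outright, as drawn: each new bond joins a carbon of the ylide to a carbon of the alkyne. Left side, molecule one: the ylide, a chain of three atoms, C8, N1 and C4. C8 carries a benzene ring with fluorine para to the point of attachment, and a triple bond runs from C8 to N1. N1 has a formal plus charge and a single bond to C4, a methylene end with a formal minus charge. Left side, molecule two: a three-carbon alkyne. C6 is its terminal carbon, with one hydrogen on it; C2 is the internal alkyne carbon and carries the trifluoromethyl group. Right side: one neutral molecule, built on a five-membered ring of four carbons and one nitrogen, with C8, N1, C4, C6 and C2 in that order. The pairing matters for reading the product: C8-C2 joins the aryl-bearing end of the ylide to the trifluoromethyl-bearing alkyne carbon, and C4-C6 joins the methylene end to the hydrogen-bearing alkyne carbon. The aryl and trifluoromethyl groups land on neighbouring ring carbons. C2-C6 is drawn triple in the alkyne and double in the ring. The carbon-nitrogen triple bond of the ylide is drawn as a double bond in the ring. Neither formal charge appears in the product as drawn.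

Electronic energies in the gas phase are used throughout; by reaction energy is meant the difference between the separate, relaxed molecules of the two sides; both levels are run on one set of geometries, from B3LYP-D3(BJ)/def2-SVP. The reaction energy of this step is -96.9 kcal/mol at M06-2X/def2-TZVP, -101.3 kcal/mol at ωB97M-V/def2-TZVP: the reaction energy shifts by -4.4 kcal/mol. Over 296 counted steps of this class, shifts run from -5.7 kcal/mol to -4.2 kcal/mol in eight cases of ten, with a median of -4.8 kcal/mol; among those counted, this step lies inside that span. For a further step of this class, the estimate of the reaction energy at ωB97M-V/def2-TZVP is the value at M06-2X/def2-TZVP less 4.8 kcal/mol; 0.9 kcal/mol is the margin, that span's farthest reach from its median; the margin is on the shift between the two levels alone, not on how accurate either level is. Worked on this step, -96.9 kcal/mol less 4.8 kcal/mol makes -101.7 kcal/mol; the value computed at ωB97M-V/def2-TZVP is -101.3 kcal/mol, 0.4 kcal/mol away, inside the margin.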